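In `Fc1cccc([C:4](/[CH:3]=[CH:9]\[CH3:1])=[O:6])c1>>Fc1cccc(/[C:4](=[CH:3]/[CH:9]=[CH2:1])[OH:6])c1`, the bond H1-O6 has to be made and the bond H1-C1 has to be broken. As drawn, from left to right, this step is a [1,5] sigmatropic shift of hydrogen from a methyl group, cis to the carbonyl group, to the oxygen of an enone or enal, giving a dienol. The reactant is an aryl enone. Its carbonyl carbon C4 is double-bonded to O6 and also bears the alkene carbon C3 and a ring carbon of the aryl group. That ring carries one fluorine atom, meta to the ring carbon joined to C4. C3 is double-bonded to C9, and each of these two alkene carbons carries one hydrogen. C9 bears the methyl carbon C1, and H1 is one of the three hydrogens on C1. O6 bears no hydrogen in the reactant. The chain C9, C3, C4 links C1 to O6. In the product, O6 is a hydroxyl oxygen that bears the former H1 and stays bonded to C4, and C1 is a terminal methylene carbon. C1-C9 rises to a double bond and C3-C4 rises to a double bond. C9-C3 drops to a single bond, and C4-O6 drops to a single bond. In this class one molecule passes through the saddle point; its barriers here are measured from the reactant at its lowest located minimum, at B3LYP-D3(BJ)/def2-SVP, gas phase, on that level's own geometries and harmonic frequencies. The zero-point energy is the vibrational energy left at absolute zero; the saddle point's share less the starting point's is added to the electronic barrier. This step's barrier: 27.3 kcal/mol in electronic energy, 24.6 kcal/mol with zero-point energy; the correction is -2.7 kcal/mol. The corrections of 225 counted steps of the class have a median of -2.6 kcal/mol; four fifths lie from -2.8 kcal/mol to -2.5 kcal/mol; the step told here lies inside that range. Expect a further step's barrier with zero-point energy to be its electronic barrier less 2.6 kcal/mol, with a margin of 0.2 kcal/mol, as in at least four of five counted steps of the class. What the median correction gives here, 24.7 kcal/mol, misses the computed 24.6 kcal/mol by 0.1 kcal/mol: inside the margin.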